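`[Au+:6]<-1(<-[C:1](c2n(ncc(=[O:5])c2[OH:4])C)#[C:7]1C)<-[P:3](c1ccccc1-c1ccccc1)(C(C)(C)C)C(C)(C)C`

The groups next to the metal Au6 are the phosphorus P3 and the alkyne C1-C7, held side-on. The step reads `[Au+:6]<-1(<-[C:1](c2n(ncc(=[O:5])c2[OH:4])C)#[C:7]1C)<-[P:3](c1ccccc1-c1ccccc1)(C(C)(C)C)C(C)(C)C>>[Au:6]([c:1]1c2c(c(=[O:5])cnn2C)[oH+:4][c:7]1C)<-[P:3](C(C)(C)C)(c1ccccc1-c1ccccc1)C(C)(C)C`. The ligands on Au6 at the start include a biphenylyl di-tert-butylphosphine. The alkyne carries a methyl group on C7 and a diazine ring on C1, and that ring bears the hydroxyl O4-H4 and the carbonyl oxygen O5. The step is the closure of a five-membered ring by a neighbouring heteroatom on a gold-bound alkyne. In the drawing C7-O4 forms while Au6-C7 breaks. Energies and geometries were computed with a neural network potential named OrbMol v2. At the end, O4 still holds H4 and carries the positive charge, inside a new ring of C1, C7, O4 and a pair of diazine carbons, while Au6 stays on C1. The complex holds one positive charge, and no counterion was included.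

The forecaster was given the structures, the type of step, the method and a remark on the start, and no number. The forecaster took the phosphine for a strong donor whose tert-butyl groups and biphenylyl arm shielded the metal without interfering with the cyclisation, and it judged that the electron-rich gold left the bound alkyne only moderately electrophilic. It pictured the gold slipping from side-on toward C1 as O4 attacked C7, with the methyl on C7 helping to stabilise the developing positive charge. It rated O4 a poor nucleophile, a hydroxyl that it mistakenly took to be conjugated to the carbonyl at O5 (the two are only cross-conjugated), in an electron-poor ring and perhaps hydrogen-bonded to O5, an interaction that had to be weakened or given up. The rigid ring, it reasoned, held O4 at an awkward angle to the alkyne, and these burdens together pointed to a moderate barrier. With no base present, the proton stayed on O4, and it judged the protonated furan-type oxonium a costly home for the charge, only partly repaid by a strong gold-vinyl sigma bond at C1 and the new carbon-oxygen bond, which made the step mildly uphill. An uphill step, it concluded, called for a somewhat late saddle point.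

OrbMol v2 imitates ωB97M-V/def2-TZVPD, and a small network taught at that level on like steps corrected the electronic energies. What does the step cost? Gas-phase electronic energy is meant, measured from the starting minimum. The calculation returns a barrier that comes to 20.4 kcal/mol. The barrier rests on one starting conformer. The guess for the barrier, 18.0 kcal/mol, turned out 2.4 kcal/mol too low. The second minimum sits 18.2 kcal/mol above the first. The guess of 7.0 kcal/mol for the end minus the start proved 11.2 kcal/mol too low. In one direction, forward or back, the barrier lies near the error of the method.

How far has the new ring formed at the saddle point? C7-O4 is 1.82 Å at the saddle and 1.53 Å at the end. The forecast of 1.90 Å for C7-O4 in the transition structure ended up 0.08 Å too long. What becomes of the side-on hold? At the transition state Au6-C7 comes to 2.91 Å; it is 2.29 Å at the start and 3.00 Å at the end. On Au6-C7 at the transition state the forecaster said 2.75 Å, which is 0.16 Å too short. Au6-C1 runs from 2.28 Å through 2.09 Å at the saddle to 2.07 Å. The angle Au6-C1-C7 is 75° at the start, 117° at the saddle and 123° at the end. At the start C1-C7 is 1.23 Å, at the transition state 1.29 Å, at the end 1.33 Å. The angle P3-Au6-C1 moves from 178° at the saddle point to 179° at the end. What happens between the hydroxyl and the carbonyl oxygen? At the transition state the distance H4···O5 reads 2.6 Å; it is 2.0 Å at the start and 2.8 Å at the end.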